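The bonds to make and break, read off `COC(=O)C[C:7](=[CH2:3])[CH2:5][N+:6](C)(C)[O-:8]>>COC(=O)C[C:7]([CH2:3][O:8][N:6](C)C)=[CH2:5]`: C3-O8 forms, C5-N6 breaks. As drawn, from left to right, this step is a [2,3]-Meisenheimer rearrangement of an allylic amine oxide. Note to self on the left side: O8 is bonded to N6 alone, N6 carries two methyl groups and the formal positive charge, O8 carries the formal negative charge, and C5 joins N6 to C7. C3 is the methylene end of the double bond at C7. C7 also carries the side chain with the ester group, and that chain is drawn alike on both sides. On the right the formal charges are gone and N6 and O8 stay bonded to each other. C7-C5 rises to a double bond and C3-C7 drops to a single bond.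

Open questions for later me: how high is the saddle point between these two structures, what does the reaction energy come to, and how far do both numbers differ from one level to the next? Geometry first: the saddle point and the minima on both sides were optimised at B3LYP-D3(BJ)/def2-SVP, and each other level below is a single point on those geometries. The setting, unless another is named: electronic energy, B3LYP-D3(BJ)/def2-SVP, the gas phase, with a barrier measured from the reactant at its lowest located minimum. In this setting the step has a 13.1 kcal/mol barrier in electronic energy above the reactant at its lowest located minimum at B3LYP-D3(BJ)/def2-SVP in the gas phase. For the two ends, the calculation has a -14.8 kcal/mol reaction energy in electronic energy between the reactant and the product, each at its lowest located minimum at B3LYP-D3(BJ)/def2-SVP in the gas phase.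

Next I keep the basis set and take the single point that gives a 15.1 kcal/mol barrier in electronic energy above the reactant at its lowest located minimum at B3LYP/def2-SVP//B3LYP-D3(BJ)/def2-SVP in the gas phase. Beside it stands a -15.4 kcal/mol reaction energy in electronic energy between the reactant and the product, each at its lowest located minimum at B3LYP/def2-SVP//B3LYP-D3(BJ)/def2-SVP in the gas phase. In electronic energy in the gas phase, the change from B3LYP-D3(BJ)/def2-SVP to B3LYP/def2-SVP//B3LYP-D3(BJ)/def2-SVP raises the barrier, counted from the reactant at its lowest located minimum, by 2.0 kcal/mol.

Then a different functional and a different basis set, with a 25.7 kcal/mol barrier in electronic energy above the reactant at its lowest located minimum at M06-2X/6-311+G(d,p)//B3LYP-D3(BJ)/def2-SVP in the gas phase. The two ends there show a -10.9 kcal/mol reaction energy in electronic energy between the reactant and the product, each at its lowest located minimum at M06-2X/6-311+G(d,p)//B3LYP-D3(BJ)/def2-SVP in the gas phase. In electronic energy in the gas phase, the change from B3LYP-D3(BJ)/def2-SVP to M06-2X/6-311+G(d,p)//B3LYP-D3(BJ)/def2-SVP raises the barrier, counted from the reactant at its lowest located minimum, by 12.6 kcal/mol.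

The remaining single point brings a 23.6 kcal/mol barrier in electronic energy above the reactant at its lowest located minimum at ωB97X-D/def2-TZVP//B3LYP-D3(BJ)/def2-SVP in the gas phase. Its counterpart for the two ends is a -10.5 kcal/mol reaction energy in electronic energy between the reactant and the product, each at its lowest located minimum at ωB97X-D/def2-TZVP//B3LYP-D3(BJ)/def2-SVP in the gas phase. In electronic energy in the gas phase, the change from B3LYP-D3(BJ)/def2-SVP to ωB97X-D/def2-TZVP//B3LYP-D3(BJ)/def2-SVP raises the barrier, counted from the reactant at its lowest located minimum, by 10.5 kcal/mol.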